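`O=[C:4]([CH:3]=[N+:5]=[N-:6])[CH2:1]CCc1ccccc1`

A: Start with the drawing. C4 is a carbonyl carbon with two neighbours. One is C3, which bears one hydrogen and the diazo group, N5 and N6. The other is C1, a methylene carbon in a chain of three that ends in a phenyl ring.

B: And the step as drawn?

A: `O=[C:4]([CH:3]=[N+:5]=[N-:6])[CH2:1]CCc1ccccc1>>[N:6]#[N:5].O=[C:4]=[CH:3][CH2:1]CCc1ccccc1`

B: The step drawn here, read from left to right, is a Wolff rearrangement.

A: C1-C3 forms. C1-C4 and C3-N5 break. C4-C3 rises to a double bond, and N5 and N6 leave as dinitrogen.

B: What would someone expect from the structures alone?

A: The forecaster reasoned that the alkyl group on C1 should migrate reasonably well. The forecaster thought dinitrogen a very good leaving group. The phenyl ring should act only as a distant spectator.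

B: And the energy of the whole change?

A: The forecaster argued that the very stable triple bond of dinitrogen should outweigh the cost of the ketene. It expected a clearly downhill step.

B: Then let us go to the calculation. What convention do we use?

A: The level is ωB97M-V/def2-TZVP//B3LYP-D3(BJ)/def2-SVP in the gas phase and the energies are given in electronic energy, unless something else is named; a barrier is counted from the reactant at its lowest located minimum.

B: How high is the saddle point?

A: The migration has a barrier in electronic energy above the reactant at its lowest located minimum at ωB97M-V/def2-TZVP//B3LYP-D3(BJ)/def2-SVP in the gas phase that comes to 33.2 kcal/mol. The blind forecast of 26.0 kcal/mol for the barrier in electronic energy above the reactant at its lowest located minimum at ωB97M-V/def2-TZVP//B3LYP-D3(BJ)/def2-SVP in the gas phase was 7.2 kcal/mol too low.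

B: What do other levels give on the same structures?

A: The barrier in electronic energy above the reactant at its lowest located minimum in the gas phase, always with the saddle point and the minima on both sides as optimised at B3LYP-D3(BJ)/def2-SVP, comes to 43.6 kcal/mol at B3LYP-D3(BJ)/def2-SVP, 40.0 kcal/mol at B3LYP/6-31G(d), 40.0 kcal/mol at M06-2X/6-31G(d) and 33.2 kcal/mol at ωB97M-V/def2-TZVP.

B: And each shift against the level of the geometries?

A: Going from B3LYP-D3(BJ)/def2-SVP to B3LYP/6-31G(d)//B3LYP-D3(BJ)/def2-SVP, in electronic energy in the gas phase, lowers the barrier, counted from the reactant at its lowest located minimum, by 3.7 kcal/mol. Likewise, going from B3LYP-D3(BJ)/def2-SVP to M06-2X/6-31G(d)//B3LYP-D3(BJ)/def2-SVP, in electronic energy in the gas phase, lowers the barrier, counted from the reactant at its lowest located minimum, by 3.6 kcal/mol.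

B: Where does the step lead?

A: The path ends with a reaction energy of -30.8 kcal/mol in electronic energy between the minima at the two ends of the path at ωB97M-V/def2-TZVP//B3LYP-D3(BJ)/def2-SVP in the gas phase. The optimised end points also give a reaction energy of -21.2 kcal/mol in electronic energy between the minima at the two ends of the path at B3LYP-D3(BJ)/def2-SVP in the gas phase.

B: And with dinitrogen and the ketene apart?

A: That comparison gives a reaction energy of -32.0 kcal/mol in electronic energy between the separate, relaxed molecules of the two sides at ωB97M-V/def2-TZVP//B3LYP-D3(BJ)/def2-SVP in the gas phase. The blind forecast of -17.0 kcal/mol for the reaction energy in electronic energy between the separate, relaxed molecules of the two sides at ωB97M-V/def2-TZVP//B3LYP-D3(BJ)/def2-SVP in the gas phase was 15.0 kcal/mol too high.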